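The ring of atoms in which the bonds change can be read from the reaction as drawn: `CS/[CH:5]=[CH:6]/[CH:9]=[CH2:4].c1coc([CH:7]=[O:8])n1>>CS[C@@H:5]1[CH:6]=[CH:9][CH2:4][C@H:7](c2ncco2)[O:8]1`. Walk along the chain of the diene, from C4 through C9 and C6 to C5, then cross to O8 and C7 of the aldehyde. The methylthio group stands on C5, and the aldehyde carbon C7 carries the oxazole ring. At the saddle point these reacting atoms form a ring of six atoms, and the calculation classes the transition state as endo.

The step drawn here, read from left to right, is a hetero-Diels-Alder reaction of a diene with a heterodienophile.

What has to change in that ring? Two bonds form: C4-C7 closes one end and C5-O8 closes the other. C9-C6 rises to a double bond. C4-C9 drops to a single bond, C6-C5 drops to a single bond, and C7-O8 drops to a single bond.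

A sceptic wants to know next where the geometries come from. The saddle point and the minima on both sides were optimised at B3LYP-D3(BJ)/def2-SVP, in the gas phase, and every other level named below is a single point on those geometries. Three questions are open for each level. How high is the barrier? How large is the shift against the geometry's own level, and in which direction? What reaction energy does that level give?

Unless something else is named, barriers are counted from the separated molecules and given in electronic energy, in the gas phase, at B3LYP-D3(BJ)/def2-SVP. At the geometry's own level, the step has a 12.8 kcal/mol barrier in electronic energy above the separated molecules at B3LYP-D3(BJ)/def2-SVP in the gas phase. And what separates the two sides of the reaction? The calculation gives a reaction energy of -25.2 kcal/mol in electronic energy between the separate, relaxed molecules of the two sides at B3LYP-D3(BJ)/def2-SVP in the gas phase.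

A barrier is always a barrier at some level, and the name of the level has to travel with the number. Take the next level now. What do its single points give for the climb? They give a 22.6 kcal/mol barrier in electronic energy above the separated molecules at B3LYP/6-31G(d)//B3LYP-D3(BJ)/def2-SVP in the gas phase. How large is the shift? Set against B3LYP-D3(BJ)/def2-SVP, B3LYP/6-31G(d)//B3LYP-D3(BJ)/def2-SVP raises the barrier, counted from the separated molecules, by 9.8 kcal/mol; both barriers are in electronic energy in the gas phase. For the two sides, the same single points yield a reaction energy of -17.5 kcal/mol in electronic energy between the separate, relaxed molecules of the two sides at B3LYP/6-31G(d)//B3LYP-D3(BJ)/def2-SVP in the gas phase.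

Two levels remain, and each faces the same three questions. What does the first of them return for the barrier? Its single points return a 16.4 kcal/mol barrier in electronic energy above the separated molecules at M06-2X/6-311+G(d,p)//B3LYP-D3(BJ)/def2-SVP in the gas phase. What is the shift here? Set against B3LYP-D3(BJ)/def2-SVP, M06-2X/6-311+G(d,p)//B3LYP-D3(BJ)/def2-SVP raises the barrier, counted from the separated molecules, by 3.6 kcal/mol; both barriers are in electronic energy in the gas phase. The reaction energy still has to be asked for, and these single points supply a reaction energy of -29.6 kcal/mol in electronic energy between the separate, relaxed molecules of the two sides at M06-2X/6-311+G(d,p)//B3LYP-D3(BJ)/def2-SVP in the gas phase.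

The last level gets the same scrutiny. Its barrier comes out as an 18.4 kcal/mol barrier in electronic energy above the separated molecules at M06-2X/def2-TZVP//B3LYP-D3(BJ)/def2-SVP in the gas phase. And its shift? Set against B3LYP-D3(BJ)/def2-SVP, M06-2X/def2-TZVP//B3LYP-D3(BJ)/def2-SVP raises the barrier, counted from the separated molecules, by 5.6 kcal/mol; both barriers are in electronic energy in the gas phase. One number is still missing, and for the two sides this last set of single points provides a reaction energy of -27.5 kcal/mol in electronic energy between the separate, relaxed molecules of the two sides at M06-2X/def2-TZVP//B3LYP-D3(BJ)/def2-SVP in the gas phase.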